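One bond has to form and two have to break in `COC(C[CH2:3][C:5](=O)[N:6]=[N+:9]=[N-:1])OC>>COC(C[CH2:3][N:6]=[C:5]=O)OC.[N:9]#[N:1]`: C3-N6 forms, C3-C5 breaks and N6-N9 breaks. The step drawn here, read from left to right, is a Curtius rearrangement.

Read off the structures, C3 is the methylene carbon bound to the carbonyl carbon C5, and N6 is the azide nitrogen bound to C5. On the right-hand side C3 is bound to N6. N6-N9 is lost, and N9 leaves with N1 as `[N:9]#[N:1]`, the two nitrogens joined by a triple bond as drawn. In the reactant N9 carries the formal positive charge and N1 the formal negative one; on the product side neither atom carries a formal charge. C5 keeps its oxygen, and C5-N6 rises to a double bond, which gives `COC(C[CH2:3][N:6]=[C:5]=O)OC`. The chain with the two methoxy groups on its end carbon is drawn unchanged beyond C3.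

The saddle point of this step and the minima on both sides were optimised at B3LYP-D3(BJ)/def2-SVP, and every other level in this discussion is a single point on those structures. Three questions are open. How high is the barrier at the level of the optimisation? What do the single points give for the barrier? By how much, and in which direction, does each of them differ from the geometry's own level?

For the energies that follow, unless something else is named, an energy here is an electronic energy at B3LYP-D3(BJ)/def2-SVP in the gas phase, and a barrier is counted from the reactant at its lowest located minimum. The saddle point carries a barrier in electronic energy above the reactant at its lowest located minimum at B3LYP-D3(BJ)/def2-SVP in the gas phase that comes to 36.0 kcal/mol. The first single point returns a barrier in electronic energy above the reactant at its lowest located minimum at B3LYP/def2-SVP//B3LYP-D3(BJ)/def2-SVP in the gas phase that comes to 36.3 kcal/mol. With a change of basis set, the calculation gives a barrier in electronic energy above the reactant at its lowest located minimum at B3LYP/6-31G(d)//B3LYP-D3(BJ)/def2-SVP in the gas phase that comes to 31.0 kcal/mol. A further single point yields a barrier in electronic energy above the reactant at its lowest located minimum at ωB97X-D/def2-SVP//B3LYP-D3(BJ)/def2-SVP in the gas phase that comes to 38.5 kcal/mol. The series closes with a barrier in electronic energy above the reactant at its lowest located minimum at ωB97M-V/def2-TZVP//B3LYP-D3(BJ)/def2-SVP in the gas phase that comes to 27.5 kcal/mol.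

The whole step can be taken through the same levels. For the passage from `COC(CCC(=O)N=[N+]=[N-])OC` to `COC(CCN=C=O)OC` and `N#N`, the calculation finds a -44.0 kcal/mol reaction energy in electronic energy between the separate, relaxed molecules of the two sides at B3LYP-D3(BJ)/def2-SVP in the gas phase. The series goes on with a -45.4 kcal/mol reaction energy in electronic energy between the separate, relaxed molecules of the two sides at B3LYP/def2-SVP//B3LYP-D3(BJ)/def2-SVP in the gas phase. Next comes a -46.1 kcal/mol reaction energy in electronic energy between the separate, relaxed molecules of the two sides at B3LYP/6-31G(d)//B3LYP-D3(BJ)/def2-SVP in the gas phase. After it stands a -45.7 kcal/mol reaction energy in electronic energy between the separate, relaxed molecules of the two sides at ωB97X-D/def2-SVP//B3LYP-D3(BJ)/def2-SVP in the gas phase. The last entry is a -51.9 kcal/mol reaction energy in electronic energy between the separate, relaxed molecules of the two sides at ωB97M-V/def2-TZVP//B3LYP-D3(BJ)/def2-SVP in the gas phase.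

Now the differences in the barrier, level by level, in the order used above. Set against B3LYP-D3(BJ)/def2-SVP, B3LYP/def2-SVP//B3LYP-D3(BJ)/def2-SVP moves the barrier, counted from the reactant at its lowest located minimum, by 0.3 kcal/mol, which counts as about the same, both in electronic energy in the gas phase. Set against B3LYP-D3(BJ)/def2-SVP, B3LYP/6-31G(d)//B3LYP-D3(BJ)/def2-SVP lowers the barrier, counted from the reactant at its lowest located minimum, by 5.0 kcal/mol, both in electronic energy in the gas phase. Set against B3LYP-D3(BJ)/def2-SVP, ωB97X-D/def2-SVP//B3LYP-D3(BJ)/def2-SVP raises the barrier, counted from the reactant at its lowest located minimum, by 2.4 kcal/mol, both in electronic energy in the gas phase. Set against B3LYP-D3(BJ)/def2-SVP, ωB97M-V/def2-TZVP//B3LYP-D3(BJ)/def2-SVP lowers the barrier, counted from the reactant at its lowest located minimum, by 8.6 kcal/mol, both in electronic energy in the gas phase.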